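`Clc1ccc([N:1]=[N+:4]=[N-:3])cc1.C[C:5]1=[CH:8]C1`

On seeing the two structures, the forecaster thought of a three-atom unit of nitrogens adding across a carbon-carbon double bond. To the forecaster the double bond in the three-membered ring was already bent toward the shape it has in the product. It reasoned that the addition would therefore release a good deal of energy. From that the forecaster concluded that the transition state should come early, with both new bonds still long.

What did the forecaster make of the two ends? The forecaster reasoned that the methyl-bearing carbon and the aryl-bearing nitrogen would be the harder pair to bring close. The bare terminal nitrogen was expected to reach the unsubstituted carbon with greater ease. The forecaster inferred that N3-C8 would be the shorter contact and that N1-C5 would be the longer one.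

How high should the climb be? The forecaster assumed that the electronic part would be small, since the ring alkene was thought to need little reshaping. It reasoned that joining two molecules into one would add an entropy cost on top. The chloro group was expected to matter only marginally.

Now the molecules themselves. In the names used from here on, partner A is `[N-:3]=[N+:4]=[N:1]c1ccc(Cl)cc1`, which bears N1, N3 and N4, and partner B is `C[C:5]1=[CH:8]C1`, which bears C5 and C8. The whole change reads `Clc1ccc([N:1]=[N+:4]=[N-:3])cc1.C[C:5]1=[CH:8]C1>>C[C@@:5]12C[C@@H:8]1[N:3]=[N:4][N:1]2c1ccc(Cl)cc1`. As drawn, N1 carries the chlorophenyl ring, N4 is the central nitrogen and N3 is the open end of the chain. C5 carries the methyl group and C8 carries a hydrogen. N1-C5 forms and N3-C8 forms, and the product has a five-membered ring that shares the C5-C8 edge with the three-membered ring. C5-C8, drawn double in partner B, drops to a single bond in the product, and so does N1-N4, drawn double in partner A.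

Where do the two new contacts stand at the saddle point? The optimised structure has N1-C5 at 2.32 Å at the transition state. On this distance, the forecast of 2.30 Å for N1-C5 is 0.02 Å shorter than the calculated value and counts as a hit. The other contact appears as N3-C8 at 2.19 Å. The forecast of 2.15 Å for N3-C8 is 0.04 Å shorter than the calculated value and counts as a hit. For scale, the path ends with N1-C5 at 1.44 Å at the product end of the path and N3-C8 at 1.44 Å.

How does the structure move along the reaction coordinate? The frequency analysis finds a single imaginary frequency of 378i cm-1. Within that motion, of the stretching of the two forming bonds in the imaginary mode, N1-C5 makes up 32%, and of the stretching of the two forming bonds in the imaginary mode, N3-C8 makes up 68%.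

How far has the bonding changed there? A word on definitions comes before the answer: by bond order is meant the Wiberg bond order in the IAO basis, by charge the IAO charge, at B3LYP-D3(BJ)/def2-SVP. The new contacts show N1-C5 with a bond order of 0.21 at the transition state and N3-C8 with a bond order of 0.29. Inside partner A the calculation finds N1-N4 with a bond order of 1.40 and N3-N4 with a bond order of 2.14, and inside partner B it finds C5-C8 with a bond order of 1.58. Measured against the whole change, on average the two forming bonds stand at 25% of their change in bond order. As to the place of the saddle point on the path, the blind forecast that the transition state would be early holds: the saddle point is early.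

Does charge pass between the two molecules? By the computed charges, partner A has taken up 0.06 e of charge at the transition state. The frontier orbitals can be set beside this: the gap from the HOMO of partner A to the LUMO of partner B at B3LYP-D3(BJ)/def2-SVP, 6.8 eV, is larger than the gap from the HOMO of partner B to the LUMO of partner A at B3LYP-D3(BJ)/def2-SVP, 5.2 eV.

What does it cost to reach this geometry? The convention comes before any energy: energies are given in free energy (low modes after Grimme, 1 M) at ωB97M-V/def2-TZVP//B3LYP-D3(BJ)/def2-SVP in the gas phase, unless something else is named, and a barrier is counted from the separated molecules. Bending each molecule into its shape at the saddle point has its own price, and the electronic distortion energy of partner A at B3LYP-D3(BJ)/def2-SVP in the gas phase, 16.0 kcal/mol, is larger than that of partner B, 6.4 kcal/mol. Against these costs stands an electronic interaction energy of -13.2 kcal/mol between the two distorted partners at the transition state at B3LYP-D3(BJ)/def2-SVP in the gas phase. The result of this analysis is a barrier of 9.1 kcal/mol in electronic energy above the separated molecules at B3LYP-D3(BJ)/def2-SVP in the gas phase.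

And where does the path end? The two sides of the reaction are separated by a -37.5 kcal/mol reaction energy in free energy (low modes after Grimme, 1 M) between the separate, relaxed molecules of the two sides at ωB97M-V/def2-TZVP//B3LYP-D3(BJ)/def2-SVP in the gas phase.

That leaves the height of the climb in the quantity that was asked for. The computed answer is a barrier of 26.9 kcal/mol in free energy (low modes after Grimme, 1 M) above the separated molecules at ωB97M-V/def2-TZVP//B3LYP-D3(BJ)/def2-SVP in the gas phase. Set against this number, the blind forecast of 14.0 kcal/mol for the barrier in free energy (low modes after Grimme, 1 M) above the separated molecules at ωB97M-V/def2-TZVP//B3LYP-D3(BJ)/def2-SVP in the gas phase lies 12.9 kcal/mol under the calculated value.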